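What happens to this silyl shift when the ring carbon next to the carbonyl carries a difluoromethyl group?

Start with the drawing. The reaction to look at is `C[Si:6](C)(C)[N:9]1CC[C@@H](C(F)F)[C:3]1=[O:2]>>C[Si:6](C)(C)[O:2][C:3]1=[N:9]CC[C@H]1C(F)F`. In the reactant the trimethylsilyl group sits on N9, and O2 is the carbonyl oxygen on C3. N9 and C3 are neighbours in a five-membered ring. Across the arrow the silicon has moved: the Si6-N9 bond breaks, the new Si6-O2 bond forms, N9-C3 rises to a double bond and C3-O2 drops to a single bond. The hydrogen member has the same skeleton, `C[Si:6](C)(C)[N:9]1CCC[C:3]1=[O:2]`, with a hydrogen in place of the group. The difluoromethyl group stands on the ring carbon bonded to C3. That ring carbon gains and loses no bond in the step. The change therefore lies next to a reacting atom and on none of them.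

From these structures the forecaster reasoned that the effect would be inductive. It expected the group to pull electron density away from O2 and N9. The oxygen would then be a weaker donor toward silicon in the transition state. The forecaster concluded that the hydrogen member would have the lower barrier. It also guessed a size for the gap between the two members.

For the energies, the level is ωB97M-V/def2-TZVP//B3LYP-D3(BJ)/def2-SVP in the gas phase and the energies are given in electronic energy, unless something else is named; a barrier is counted from the reactant at its lowest located minimum. The blind forecast that the hydrogen member would have the lower barrier holds: the barrier in electronic energy above the reactant at its lowest located minimum at ωB97M-V/def2-TZVP//B3LYP-D3(BJ)/def2-SVP in the gas phase for the hydrogen member, 24.2 kcal/mol, is lower than that for the difluoromethyl member, 25.6 kcal/mol. On the size of the difference, the blind forecast of 1.5 kcal/mol for the gap by which the hydrogen member would lie below the other, both barriers taken in electronic energy above the reactant at its lowest located minimum at ωB97M-V/def2-TZVP//B3LYP-D3(BJ)/def2-SVP in the gas phase, came out 0.1 kcal/mol too large, which counts as a hit. Side by side, the barrier in electronic energy above the reactant at its lowest located minimum at ωB97M-V/def2-TZVP//B3LYP-D3(BJ)/def2-SVP in the gas phase of the difluoromethyl member lies 1.4 kcal/mol above that of the hydrogen member.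

Now look at each member's transition state. The bonds to ask about are those at silicon: Si6-N9, which breaks, and Si6-O2, which forms. The bond orders are of Wiberg's kind, in the IAO basis, at B3LYP-D3(BJ)/def2-SVP. How far have these bonds come in each member? The two members are about the same in the mean share of their change in bond order that the two forming and breaking bonds have made, the share of its change in bond order that Si6-O2 has made, the share of its change in bond order that Si6-N9 has made and the synchronicity, all at the transition state. As for the place of the saddle point on the path, the transition state is central in both members.

The step ends at the product, and the reaction energy in electronic energy between the separate, relaxed molecules of the two sides at ωB97M-V/def2-TZVP//B3LYP-D3(BJ)/def2-SVP in the gas phase for the hydrogen member, 4.3 kcal/mol, and that for the difluoromethyl member, 4.5 kcal/mol, are about the same. A second pair of barriers stands beside these: the barrier in electronic energy above the reactant at its lowest located minimum at B3LYP-D3(BJ)/def2-SVP in the gas phase for the difluoromethyl member, 29.0 kcal/mol, is higher than that for the hydrogen member, 27.6 kcal/mol.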